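`N#C[C:9]1=[C:4](C#N)[C@H:2]2[CH2:6][CH2:11][C@@H:3]1[CH:1]=[C:5]2Br`

The bridgehead C2 carries a hydrogen and is joined to C4, which bears a cyano group, and to C5, which bears the bromine. The other bridgehead, C3, also carries a hydrogen and is joined to C9, which bears the second cyano group, and to C1, which bears a hydrogen. C6 and C11 are methylene carbons that form the two-carbon bridge between C2 and C3. The reaction as drawn is `N#C[C:9]1=[C:4](C#N)[C@H:2]2[CH2:6][CH2:11][C@@H:3]1[CH:1]=[C:5]2Br>>N#C[c:9]1[c:4](C#N)[cH:2][c:5](Br)[cH:1][cH:3]1.[CH2:6]=[CH2:11]`. As drawn, from left to right, this step is a retro-Diels-Alder loss of an alkene from a bicyclooctadiene to an arene. C2-C6 and C3-C11 break in this step, and C6 and C11 leave as the second product.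

What should these surroundings do to the two breaking bonds? The forecaster reasoned that C2 had the more substituted and more radical-stabilizing surroundings, so it expected C2-C6 to stretch before C3-C11; it was probably mistaken about the stabilization, since a radical at C3 would spread onto the bromine-bearing C5 and one at C2 would not. The forecaster pictured one motion with no intermediate, and it expected a path in one stage.

What of the transition state and the barrier? The forecaster reasoned that the gain of the arene ring would make the step strongly downhill, so it expected a transition state that was central and would not resemble the product closely. The forecaster argued that the same gain should bring the barrier below the cost of losing the bridge from a saturated bicycle.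

Now the path itself, from the reactant end. Unless something else is named, an energy here is an electronic energy at B3LYP-D3(BJ)/def2-SVP in the gas phase and a barrier is counted from the minimum at the reactant end of the path. Bond orders are Wiberg bond orders in the IAO basis. The bonds to look at on the climb are C2-C6 and C3-C11. 24% of the way along the stretch of the path in which the bonds change, the electronic energy at B3LYP-D3(BJ)/def2-SVP in the gas phase lies 23.3 kcal/mol above the minimum at the reactant end of the path; C2-C6 measures 1.87 Å (bond order 0.75), C3-C11 measures 1.94 Å (0.72).

Where does the transition state lie? The transition state lies at 46% of the stretch of the path in which the bonds change. The blind forecast that the transition state would be central holds: the two breaking bonds have made 53% of their change in bond order at the transition state, on average: by that measure (under 40% early, over 60% late) it is central; where it lies on the way, in per cent of the stretch, is another measure.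

Do C2-C6 and C3-C11 change one after the other? C3-C11 and C2-C6 are about equally far along at the transition state. The blind forecast that C2-C6 would change before C3-C11 along the path stays open: the calculation does not settle it.

In how many stages do the bonds of the ring change? The forecast that the path would run in one stage holds: along the path the bonds change in one stage.

How high is the barrier? The calculation gives a barrier of 36.8 kcal/mol in electronic energy above the minimum at the reactant end of the path at ωB97M-V/def2-TZVP//B3LYP-D3(BJ)/def2-SVP in the gas phase. Beside it stands a barrier of 31.0 kcal/mol in electronic energy above the minimum at the reactant end of the path at B3LYP-D3(BJ)/def2-SVP in the gas phase. The blind forecast of 38.0 kcal/mol for the barrier in electronic energy above the minimum at the reactant end of the path at B3LYP-D3(BJ)/def2-SVP in the gas phase lies 7.0 kcal/mol over the calculated value.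

On the far side of the saddle point, C2-C6 and C3-C11 remain the bonds to look at. 73% of the way along the stretch of the path in which the bonds change, the electronic energy at B3LYP-D3(BJ)/def2-SVP in the gas phase lies 23.4 kcal/mol above the minimum at the reactant end of the path; C2-C6 measures 2.37 Å (bond order 0.16), C3-C11 measures 2.40 Å (0.15). From the point at 73% of that stretch the energy has 23.0 kcal/mol yet to fall to the minimum at the product end of the path. The step has a reaction energy that comes to 0.4 kcal/mol in electronic energy between the minima at the two ends of the path at B3LYP-D3(BJ)/def2-SVP in the gas phase. The forecast that the step would be strongly downhill does not hold in electronic energy at this level.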